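Reading this as someone who makes molecules, I start with the drawing: `O=[C:1]=[C:2](Cl)Cl.CC(C)C(C)(C)[C:3]#[CH:9]>>CC(C)C(C)(C)[C:3]1=[CH:9][C:2](Cl)(Cl)[C:1]1=O`. On one side, C1 carries the oxygen and C2 carries two chlorines, and these two carbons are joined by a double bond. On the other side, the alkyne has two very different ends: C9 holds one hydrogen and nothing else, while C3 bears a branched carbon that has two methyl groups and an isopropyl group on it.

As drawn, from left to right, this step is a [2+2] cycloaddition of a ketene with an alkyne to a cyclobutenone. Partner A is `O=[C:1]=[C:2](Cl)Cl`, which bears C1 and C2, and partner B is `[CH:9]#[C:3]C(C)(C)C(C)C`, which bears C3 and C9.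

Two bonds form: C2-C9 and C1-C3. C2-C1 drops to a single bond. C3-C9 ends as the double bond of the product. The product ring holds four carbons, with the carbonyl at C1 and both chlorines on C2.

That drawing leaves several questions open. How long are the two new bonds at the transition state? Where does that point lie along the path? Which partner gives electrons, and what does it cost to bend each one into shape?

The optimised structure has 2.73 Å for C2-C9 and 1.68 Å for C1-C3 at the transition state. At the other end of the path, the ring carries C2-C9 measuring 1.51 Å at the product end of the path and C1-C3 measuring 1.50 Å.

The bond orders are of Wiberg's kind, in the IAO basis and the charges are IAO charges, at B3LYP-D3(BJ)/def2-SVP. Which of the two new bonds has come further? The bond order of C1-C3 at the transition state, 0.60, is larger than that of C2-C9, 0.16, and C1-C3 is further along than C2-C9 at the transition state. For the position along the path, the two forming bonds have made 38% of their change in bond order on average at the transition state, and the transition state is early.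

Now the electrons. The gap from the HOMO of partner B to the LUMO of partner A at B3LYP-D3(BJ)/def2-SVP, 4.7 eV, is smaller than the gap from the HOMO of partner A to the LUMO of partner B at B3LYP-D3(BJ)/def2-SVP, 7.8 eV. In the calculation, partner B has given up 0.29 e of charge at the transition state.

For the energies, unless the sentence names something else, read every energy as free energy (harmonic, 1 M) at ωB97M-V/def2-TZVP on geometries from B3LYP-D3(BJ)/def2-SVP in the gas phase and every barrier as measured from the separated molecules. Next comes the price of bending the two partners. The electronic distortion energy of partner A at B3LYP-D3(BJ)/def2-SVP in the gas phase, 31.8 kcal/mol, is larger than that of partner B, 9.1 kcal/mol. Against that stands an electronic interaction energy of -31.8 kcal/mol between the two distorted partners at the transition state at B3LYP-D3(BJ)/def2-SVP in the gas phase.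

How high is the climb? The calculation puts this step at a barrier of 29.0 kcal/mol above the separated molecules, in free energy (harmonic, 1 M) at ωB97M-V/def2-TZVP//B3LYP-D3(BJ)/def2-SVP in the gas phase. And where does the step end? The four-membered ring lies at a reaction energy that comes to -41.9 kcal/mol between the separate, relaxed molecules of the two sides, in free energy (harmonic, 1 M) at ωB97M-V/def2-TZVP//B3LYP-D3(BJ)/def2-SVP in the gas phase.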